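A: The forecaster had the structures, the bonds that change, the level and the medium. It had no number of the calculation. The step in front of it was `N#C[C:9]1=[C:5](Oc2ccccc2)[O:10][C:2](=[O:6])[C:8]1=[O:3]>>N#C[C:9]([C:5](Oc1ccccc1)=[O:10])=[C:8]=[O:3].[C-:2]#[O+:6]`.

B: What kind of step is that?

A: The step drawn here, read from left to right, is a loss of carbon monoxide from a furan-2,3-dione to an alpha-oxoketene.

B: Read the reactant for me.

A: It is a five-membered ring. The ring runs from C2 through C8, C9, C5 and O10 back to C2. C2 carries O6 as a carbonyl oxygen, and C8 carries O3 in the same way. C9 bears the cyano group, and C5 bears the phenoxy group.

B: Which bonds must go?

A: O10-C2 breaks and C2-C8 breaks. C2 leaves with O6 as carbon monoxide. C8 remains as the central carbon of a ketene with O3, and C5 becomes an ester carbon with O10 as its carbonyl oxygen. In the drawing, C8-C9 rises to a double bond, O10-C5 rises to a double bond, C2-O6 rises to a triple bond, and C9-C5 drops to a single bond.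

B: What did the forecaster make of all this?

A: The forecaster reasoned that the phenoxy group on C5 would push electron density into O10 and would ease the release of C2. It expected O10-C2 to be the more stretched of the two breaking bonds.

B: And the carbon-carbon bond?

A: The forecaster thought the bond between the two carbonyl carbons would be weak. It expected C2-C8 to stretch less and to trail the departure from oxygen.

B: The look of the transition state, and the height of the climb?

A: The forecaster judged that the transition state should lie midway because the ketene and carbonyl bonds would be partly formed and the carbon monoxide would still be attached. The forecaster reasoned that the cyano and phenoxy groups should lower the barrier a little.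

B: Now the calculation. On what terms do we read it?

A: Unless the sentence names something else, read every energy as electronic energy at ωB97X-D/def2-SVP on geometries from B3LYP-D3(BJ)/def2-SVP in the gas phase and every barrier as measured from the reactant at its lowest located minimum.

B: How do the two ends of the step compare?

A: The overall balance comes to a 13.8 kcal/mol reaction energy at ωB97X-D/def2-SVP//B3LYP-D3(BJ)/def2-SVP in the gas phase, in electronic energy, between the separate, relaxed molecules of the two sides.

B: And the climb?

A: The calculation gives a 23.0 kcal/mol barrier at ωB97X-D/def2-SVP//B3LYP-D3(BJ)/def2-SVP in the gas phase, in electronic energy, above the reactant at its lowest located minimum. The blind forecast of 28.0 kcal/mol for the barrier in electronic energy above the reactant at its lowest located minimum at ωB97X-D/def2-SVP//B3LYP-D3(BJ)/def2-SVP in the gas phase came out 5.0 kcal/mol too high.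

B: Take the carbon-oxygen ring bond.

A: The computed path runs from O10-C2 at 1.43 Å at the reactant end of the path to O10-C2 at 2.16 Å at the transition state. The forecast of 1.97 Å for O10-C2 came out 0.19 Å too short.

B: The carbon-carbon ring bond?

A: Here the structures run from C2-C8 at 1.56 Å at the reactant end of the path to C2-C8 at 2.04 Å at the transition state. On that distance, the forecast of 1.78 Å for C2-C8 came out 0.26 Å too short.

B: What do the atoms carry while those bonds stretch?

A: Charges are IAO charges and bond orders are Wiberg bond orders in the IAO basis, at B3LYP-D3(BJ)/def2-SVP. The departing carbon goes from C2 with a charge of 0.47 e at the reactant end of the path to C2 with a charge of 0.30 e at the transition state. Its ring neighbour goes from C8 with a charge of 0.30 e at the reactant end of the path to C8 with a charge of 0.43 e at the transition state.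

B: How far have the breaking bonds come at the saddle point?

A: The optimised structure has a bond order of 0.18 for O10-C2 and a bond order of 0.38 for C2-C8. O10-C2 has made 80% of its change in bond order, and C2-C8 has made 56% of its change in bond order. On average the two breaking bonds stand at 68% of their change in bond order.

B: And the bonds that stay?

A: The open chain shows a bond order of 1.60 for O10-C5, a bond order of 1.37 for C8-C9 and a bond order of 1.08 for C9-C5. The leaving unit has a bond order of 2.44 for C2-O6, and the ketene end has a bond order of 1.98 for C8-O3.

B: How do the changes run along the path?

A: Along the path the bonds change in one stage, and along the path O10-C2 changes before C2-C8.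

B: Where does that place the transition state?

A: The blind forecast that the transition state would be central does not hold: the transition state is late. With the geometries unchanged, a better level, ωB97M-V/def2-TZVP, gives this step a barrier of 17.9 kcal/mol and a reaction energy of +6.3 kcal/mol.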